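`C=C[C:3]#[N+:9][O-:6].CC(C)(C)[C:1]#[CH:2]>>C=C[c:3]1[n:9][o:6][cH:2][c:1]1C(C)(C)C`

`C=C[C:3]#[N+:9][O-:6].C1CC1[C:1]#[CH:2]>>C=C[c:3]1[n:9][o:6][cH:2][c:1]1C1CC1`

Read from left to right, both reactions drawn here are of one class: each is a 1,3-dipolar cycloaddition of a nitrile oxide to an alkyne.

One group is changed between the two drawings, and it stands on C1, an atom that gains a bond: the tert-butyl member has there a tert-butyl group, a carbon carrying three methyl groups, and the cyclopropyl member has a cyclopropyl group, a three-membered carbon ring joined through one of its ring carbons. Everything else is common to both. The nitrile oxide is a short chain, with a vinyl group on C3, C3 triple-bonded to N9, and O6 on N9; N9 carries the positive charge and O6 the negative one. The alkyne is terminal: C1 is triple-bonded to C2, and C2 carries one hydrogen. In each member two bonds form, C3-C1 and O6-C2, joining the two ends of the nitrile oxide chain to the two alkyne carbons. The triple bonds C1-C2 and C3-N9 each drop to a double bond. Each product is an isoxazole, a five-membered ring reading O6, N9, C3, C1, C2, and C2 keeps its hydrogen.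

Gaps of 1.0 kcal/mol or less are left uncalled; electronic energy and the level B3LYP-D3(BJ)/def2-SVP apply to every barrier here; the zero of both barriers is the separated molecules; the energies in both media rest on the geometries optimised in the gas phase. In the gas phase the barrier is 15.1 kcal/mol for the tert-butyl member and 12.9 kcal/mol for the cyclopropyl member: the cyclopropyl member has the lower barrier, by 2.2 kcal/mol. The barriers in a conductor-like polarizable continuum model of toluene are 16.3 kcal/mol for the tert-butyl member and 14.1 kcal/mol for the cyclopropyl member; the cyclopropyl member's is the lower by 2.2 kcal/mol. Going from the gas phase to the conductor-like model of toluene, the barrier of the tert-butyl member moves by +1.2 kcal/mol, that of the cyclopropyl member by +1.2 kcal/mol: taken as the cyclopropyl member's barrier less the tert-butyl member's, the gap is -2.2 kcal/mol before the change and after, the same to the tenth. Taking the counted pairs of the class together, 342 pairs of 234 reactions, by size, the median move is 1.1 kcal/mol for a barrier and 0.2 kcal/mol for a gap, and eight gaps of ten move by 0.5 kcal/mol or less; of the 180 pairs whose gap is called in the gas phase, the order in the conductor-like model of toluene is the same in 162, the reverse in none and too close to call in 18; this pair is one of those counted. As for a further pair of this class, the gap in the gas phase stands for the gap in the conductor-like model of toluene, give or take 0.5 kcal/mol in eight cases of ten; a barrier by itself moves by 1.1 kcal/mol in the median, at least twice as far as a gap (0.2 kcal/mol); these numbers leave aside how near the continuum model comes to the truth. Here the gap moves by 0.0 kcal/mol, which is within the allowance of 0.5 kcal/mol; the order of the two holds, with the cyclopropyl member the lower in the gas phase as in the conductor-like model of toluene.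

How often such an estimate holds was counted on some computed cases of the class; for further cases it may hold less often.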